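The bond to make in `C/[CH:8]=[CH:3]/[CH2:9][S@@:7](C)=[O:2]>>C[C@@H:8]([CH:3]=[CH2:9])[O:2][S:7]C` is C8-O2, and the bond to break is C9-S7. The step drawn here, read from left to right, is a [2,3]-sigmatropic rearrangement of an allylic sulfoxide or selenoxide (the Mislow-Evans type).

Note to self: go through it atom by atom. The reactant is an open chain of four carbons with sulfur on its end: a methyl group, then C8 and C3 joined by a double bond, then the methylene carbon C9, which carries S7. S7 has three neighbours as drawn: C9, a methyl group, and O2, which it holds by a double bond. S7 is drawn as a stereocentre, and the C8-C3 double bond is drawn trans, with the methyl group on C8 and C9 on C3 across from each other.

The product is an isomer of the reactant and again an open chain, a sulfenate ester. C9 is now a terminal methylene, doubly bonded to C3. C3 is singly bonded to C8, and C8 carries a hydrogen, the methyl group and O2. O2 links C8 to S7, and S7 keeps its methyl group. C8 is the stereocentre drawn in the product, and S7 is drawn with none.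

Three further bonds change order, and the drawn structures show each change. C3-C9 rises to a double bond. C8-C3 drops to a single bond. S7-O2 drops to a single bond.

Easy way to remember it: sulfur lets go of one end of the three-carbon unit C8, C3, C9, and its oxygen takes hold of the other end. The sulfur and the oxygen stay bonded to each other throughout, and the carbon chain is never cut.

What sits at the reacting atoms: C8 bears the methyl group and one hydrogen, C3 one hydrogen, C9 two hydrogens, S7 its methyl group, and O2 nothing beyond S7. So the oxygen arrives at the substituted end of the unit, and the end that held sulfur carries hydrogens alone. Neither the chain nor the sulfur has any further group.

At the saddle point the reacting atoms C8, C3, C9, S7 and O2 form a ring of five atoms.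

At B3LYP-D3(BJ)/def2-SVP in the gas phase: electronic energies, counted from the minimum at the reactant end of the path; a bond's progress is the share made of its change in Wiberg bond order between the path's two ends. 11.4 kcal/mol up to the saddle point, -9.3 kcal/mol from end to end of the path. At the saddle point C8-O2 measures 2.08 Å (bond order 0.34) and C9-S7 measures 2.48 Å (bond order 0.35). The 43 steps of its class, computed alike, have a median of 45% for how far the two forming and breaking bonds have come at the saddle point, and eight of ten lie between 39% and 48%; here it is 45% on the mean: this step lies inside that span. Cut in two at their median reaction energy, -10.6 kcal/mol, these steps part so: the more downhill half has its saddle points at a median of 42%, the other half at 47%: in this class the bonds have come less far at the saddle points of the more downhill steps; this step is of the less downhill half. Three classes computed alike, in the order of their median reaction energies, each with that median and with the median of how far the bonds have come at its saddle points: a 1,3-dipolar cycloaddition of a nitrile oxide to an alkyne, 120 steps: -76.2 kcal/mol, 18%; this step's class, 43 steps: -10.6 kcal/mol, 45%; a 1,3-dipolar cycloaddition of nitrous oxide to an alkene, 75 steps: +0.9 kcal/mol, 42%. A next step of this step's class has 6 points to allow for around the class's median: eight of ten or more of its steps keep within that; less far the more downhill that next step is. The def2-SVP basis is too small for the bonds of oxidised sulfur. With the geometries unchanged, a better level, ωB97M-V/def2-TZVP, gives this step a barrier of 23.8 kcal/mol and a reaction energy of +0.1 kcal/mol. At ωB97M-V/def2-TZVP the median reaction energy for this step's class would be about -2 kcal/mol in place of -10.6 kcal/mol. At ωB97M-V/def2-TZVP the median reaction energy for the 1,3-dipolar cycloaddition of nitrous oxide to an alkene would be about -5 kcal/mol in place of +0.9 kcal/mol, so over half of the steps counted for it are downhill, not uphill. By experiment, the equilibrium between an allylic sulfoxide and its sulfenate usually lies on the side of the sulfoxide.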